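`Brc1ccc(S[C:6]([O:8][CH2:2][CH:3]=[CH2:9])=[S:5])cc1>>Brc1ccc(S[C:6](=[O:8])[S:5][CH2:9][CH:3]=[CH2:2])cc1`

`O=[N+]([O-])c1cccc(S[C:6]([O:8][CH2:2][CH:3]=[CH2:9])=[S:5])c1>>O=[N+]([O-])c1cccc(S[C:6](=[O:8])[S:5][CH2:9][CH:3]=[CH2:2])c1`

Each of the two reactions drawn here, read from left to right, is a [3,3] rearrangement of an O-allylic thiono compound to the S-allylic thiolo compound, drawn as one step.

The single change between the two structures lies on the benzene ring: the 4-bromophenyl member carries a bromine atom on the ring carbon opposite the one bonded to sulfur, and the 3-nitrophenyl member carries a nitro group with one ring carbon between it and that sulfur-bearing carbon. Each reactant is a dithiocarbonate. Its central carbon, C6, has three neighbours: the sulfur of the arylthio group, which has no label and stays bonded to C6 throughout; the doubly bonded S5; and O8. O8 carries the allyl chain, made up of the methylene carbon C2, then C3, then the terminal alkene carbon C9. In both members, S5-C9 forms and O8-C2 breaks. C6-O8 rises to a double bond, S5-C6 drops to a single bond, C2-C3 rises to a double bond and C3-C9 drops to a single bond. The reacting atoms are therefore S5, C6, O8, C2, C3 and C9. The bromine atom and the nitro group sit on none of these atoms and next to none of them: the aryl sulfur and ring carbons lie between each group and C6. Each product is a dithiocarbonate with a carbonyl group at C6 and the allyl chain on S5, joined through C9, with C2 now the terminal alkene carbon.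

Which barrier is the lower is said only for gaps over 1.0 kcal/mol; both media use one set of geometries, optimised in the gas phase; every barrier below is an electronic energy at B3LYP-D3(BJ)/def2-SVP; a barrier means, for both members, the height above the reactant at its lowest located minimum. The 4-bromophenyl member comes to a barrier of 26.4 kcal/mol in the gas phase, the 3-nitrophenyl member to one of 24.1 kcal/mol: the two lie 2.3 kcal/mol apart, and the 3-nitrophenyl member has the lower barrier. The 4-bromophenyl member's barrier stands at 24.0 kcal/mol and the 3-nitrophenyl member's at 21.8 kcal/mol in a conductor-like polarizable continuum model of acetonitrile; the 3-nitrophenyl member's is the lower by 2.2 kcal/mol. The change from the gas phase to the conductor-like model of acetonitrile moves the 4-bromophenyl member's barrier by -2.4 kcal/mol and the 3-nitrophenyl member's by -2.3 kcal/mol; with its sign, as the 3-nitrophenyl member's barrier less the 4-bromophenyl member's, the gap reads -2.3 kcal/mol and then -2.2 kcal/mol: a move of 0.1 kcal/mol. With 143 pairs of 121 reactions of this class counted, the median size of a barrier's move is 1.6 kcal/mol, that of a gap's move 0.5 kcal/mol; 1.3 kcal/mol or less is the move of eight gaps in ten; of the 79 pairs whose gap is called in the gas phase, the order in the conductor-like model of acetonitrile is the same in 53, the reverse in none and too close to call in 26; this pair is among those counted. Where a further pair of the class comes in, what the gap is in the gas phase serves as the estimate in the conductor-like model of acetonitrile, and eight of ten stay within 1.3 kcal/mol of that; the barriers themselves move at least twice as far: 1.6 kcal/mol in the median against 0.5 kcal/mol; these numbers leave aside how near the continuum model comes to the truth. With 0.1 kcal/mol, the move of this pair's gap lies within the allowance of 1.3 kcal/mol; the order of the two holds, with the 3-nitrophenyl member the lower in the gas phase as in the conductor-like model of acetonitrile.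

How often such an estimate holds was counted on some computed cases of the class; for further cases it may hold less often.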